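`C[C:8]#[N+:2][N-:9][C:4](c1ccccc1)=[C:10](C)[CH3:7]`

Notes to self on the barrier of this nitrile imine step. Read the left side atom by atom. C8 carries a methyl group and is triple-bonded to N2, which has the formal plus charge. N9, with the formal minus charge, links N2 to C4. C4 bears the phenyl ring and is double-bonded to C10, and C10 carries two methyl groups. C7 is the carbon of one of those methyl groups, and H7 is one of its hydrogens.

The step as drawn: `C[C:8]#[N+:2][N-:9][C:4](c1ccccc1)=[C:10](C)[CH3:7]>>C/[CH:8]=[N:2]/[N:9]=[C:4](/c1ccccc1)[C:10](C)=[CH2:7]`.

As drawn, from left to right, this step is a [1,6] shift of hydrogen from a methyl group, cis to the dipole on the far carbon of the vinyl group, to the nitrile carbon of an N-vinyl nitrile imine, giving an azine. This shift is one of two rival steps of this nitrile imine, and this calculation does not show it to beat the other, ring closure to a 4H-pyrazole.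

Comparing the two sides, H7-C8 forms and H7-C7 breaks. C7-C10 rises to a double bond, C4-N9 rises to a double bond, and C10-C4 drops to a single bond. N2-C8 is drawn triple on the left and double on the right.

What is open: how high is the saddle point of this step? Which of the several numbers for one saddle point is "the barrier", and how far apart do they lie?

I need a convention before any energy. Unless something else is named, barriers are counted from the reactant at its lowest located minimum and given in electronic energy, in the gas phase, at ωB97M-V/def2-TZVP//B3LYP-D3(BJ)/def2-SVP. For this saddle point the calculation gives a barrier of 25.0 kcal/mol at ωB97M-V/def2-TZVP//B3LYP-D3(BJ)/def2-SVP in the gas phase, in electronic energy, above the reactant at its lowest located minimum.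

Now through the kinds of energy, one at a time, same saddle point. With zero-point energy included, the step has a barrier of 22.6 kcal/mol at ωB97M-V/def2-TZVP//B3LYP-D3(BJ)/def2-SVP in the gas phase, in electronic energy with zero-point energy, above the reactant at its lowest located minimum. Enthalpy is the next kind, and here the step has a barrier of 21.6 kcal/mol at ωB97M-V/def2-TZVP//B3LYP-D3(BJ)/def2-SVP in the gas phase, in enthalpy, above the reactant at its lowest located minimum. Free energy comes after that, with a barrier of 24.6 kcal/mol at ωB97M-V/def2-TZVP//B3LYP-D3(BJ)/def2-SVP in the gas phase, in free energy (harmonic, 1 atm), above the reactant at its lowest located minimum. Low modes next: the treatment after Grimme gives a barrier of 23.9 kcal/mol at ωB97M-V/def2-TZVP//B3LYP-D3(BJ)/def2-SVP in the gas phase, in free energy (low modes after Grimme, 1 atm), above the reactant at its lowest located minimum.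

For a dissolved species, the standard state of a free energy is the reference concentration to which the value refers. Switching that reference gives a barrier of 24.6 kcal/mol at ωB97M-V/def2-TZVP//B3LYP-D3(BJ)/def2-SVP in the gas phase, in free energy (harmonic, 1 M), above the reactant at its lowest located minimum. The low-mode treatment then gives a barrier of 23.9 kcal/mol at ωB97M-V/def2-TZVP//B3LYP-D3(BJ)/def2-SVP in the gas phase, in free energy (low modes after Grimme, 1 M), above the reactant at its lowest located minimum.

The same walk can be written as shifts, starting from the level of the geometry. Going from electronic energy to electronic energy with zero-point energy at B3LYP-D3(BJ)/def2-SVP in the gas phase lowers the barrier, counted from the reactant at its lowest located minimum, by 2.4 kcal/mol, and going from electronic energy to enthalpy at B3LYP-D3(BJ)/def2-SVP in the gas phase lowers the barrier, counted from the reactant at its lowest located minimum, by 3.4 kcal/mol. For the harmonic free energy, going from electronic energy to free energy (harmonic, 1 atm) at B3LYP-D3(BJ)/def2-SVP in the gas phase moves the barrier, counted from the reactant at its lowest located minimum, by 0.4 kcal/mol: the two values count as about the same. With the low modes treated after Grimme, going from electronic energy to free energy (low modes after Grimme, 1 atm) at B3LYP-D3(BJ)/def2-SVP in the gas phase lowers the barrier, counted from the reactant at its lowest located minimum, by 1.1 kcal/mol.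

Now hold the geometries and vary the level. The barrier in electronic energy above the reactant at its lowest located minimum in the gas phase, always with the saddle point and the minima on both sides as optimised at B3LYP-D3(BJ)/def2-SVP, comes to 22.7 kcal/mol at B3LYP-D3(BJ)/def2-SVP, 23.7 kcal/mol at B3LYP-D3(BJ)/def2-TZVP, 24.2 kcal/mol at ωB97X-D/6-311+G(d,p) and 25.0 kcal/mol at ωB97M-V/def2-TZVP. With the basis changed, in electronic energy in the gas phase, the change from B3LYP-D3(BJ)/def2-SVP to B3LYP-D3(BJ)/def2-TZVP//B3LYP-D3(BJ)/def2-SVP moves the barrier, counted from the reactant at its lowest located minimum, by 1.0 kcal/mol: the two values count as about the same. With the functional changed as well, in electronic energy in the gas phase, the change from B3LYP-D3(BJ)/def2-SVP to ωB97X-D/6-311+G(d,p)//B3LYP-D3(BJ)/def2-SVP raises the barrier, counted from the reactant at its lowest located minimum, by 1.5 kcal/mol.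

Last, where the step leads. The step has a -25.6 kcal/mol reaction energy at B3LYP-D3(BJ)/def2-SVP in the gas phase, in electronic energy, between the minima at the two ends of the path. The azine comes with a -30.8 kcal/mol reaction energy at ωB97M-V/def2-TZVP//B3LYP-D3(BJ)/def2-SVP in the gas phase, in electronic energy, between the minima at the two ends of the path.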